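In `C[C:9]1=[N+:4]([O-:1])CCC1.C/[CH:2]=[CH:3]\C(F)(F)F>>C[C@@:9]12CCC[N:4]1[O:1][C@@H:2](C)[C@H:3]2C(F)(F)F`, C9-C3 and O1-C2 form, while C9-N4 and C3-C2 each drop to a single bond. That is one way of joining the two molecules, and the labels allow another. In `C[C:9]1=[N+:4]([O-:1])CCC1`, a ring of five atoms, N4 carries the formal positive charge, O1 the formal negative charge, and C9 a methyl group. In `C/[CH:2]=[CH:3]\C(F)(F)F`, C2 bears a methyl group and C3 the trifluoromethyl group. The other way of joining them is drawn in `C[C:9]1=[N+:4]([O-:1])CCC1.C/[CH:2]=[CH:3]\C(F)(F)F>>C[C@:9]12CCC[N:4]1[O:1][C@H:3](C(F)(F)F)[C@@H:2]2C`: here C9-C2 and O1-C3 form, and C9-N4 and C2-C3 each drop to a single bond. Where O1 bonds to C2, the ring carbon bonded to oxygen bears the methyl group; where O1 bonds to C3, it bears the trifluoromethyl group.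

Each way of joining can run through an exo or an endo transition state, and four paths start from the same two molecules: the exo methyl-bearing carbon at oxygen path, leading to `C[C@@H:2]1[O:1][N:4]2CCC[C@@:9]2(C)[C@@H:3]1C(F)(F)F`; the exo methyl-bearing carbon at carbon path, leading to `C[C@H:2]1[C@@H:3](C(F)(F)F)[O:1][N:4]2CCC[C@:9]12C`; the endo methyl-bearing carbon at carbon path, leading to `C[C@H:2]1[C@@H:3](C(F)(F)F)[O:1][N:4]2CCC[C@@:9]12C`; and the endo methyl-bearing carbon at oxygen path, leading to `C[C@H:2]1[O:1][N:4]2CCC[C@@:9]2(C)[C@H:3]1C(F)(F)F`. How long are the new bonds at each transition state? How high is each barrier, and does the choice between exo and endo matter? Where does the charge stand on C2 and C3?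

Throughout, charges are IAO charges and bond orders are Wiberg bond orders in the IAO basis, at B3LYP-D3(BJ)/def2-SVP. On the exo path that bonds O1 to C2, the optimised structure has lengths of 2.24 Å for C9-C3 and 1.98 Å for O1-C2 at the transition state of the exo methyl-bearing carbon at oxygen path. On the exo path that bonds O1 to C3, the structure has lengths of 2.15 Å for C9-C2 and 2.05 Å for O1-C3 at the transition state of the exo methyl-bearing carbon at carbon path. The endo path that bonds O1 to C3 shows lengths of 2.12 Å for C9-C2 and 2.02 Å for O1-C3 at the transition state of the endo methyl-bearing carbon at carbon path. The endo path that bonds O1 to C2 shows lengths of 2.23 Å for C9-C3 and 1.93 Å for O1-C2 at the transition state of the endo methyl-bearing carbon at oxygen path. As for the place of the saddle point along each path, the transition state is central in all four paths.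

Energies enter at this point, and the level is ωB97M-V/def2-TZVP//B3LYP-D3(BJ)/def2-SVP in the gas phase, the energies are given in electronic energy and a barrier is counted from the separated molecules, unless something else is named. The four paths now stand side by side, in rising order of the barrier in electronic energy above the separated molecules at ωB97M-V/def2-TZVP//B3LYP-D3(BJ)/def2-SVP in the gas phase: the endo methyl-bearing carbon at oxygen path, 9.9 kcal/mol; the exo methyl-bearing carbon at oxygen path, 11.4 kcal/mol; the exo methyl-bearing carbon at carbon path, 14.5 kcal/mol, and the endo methyl-bearing carbon at carbon path, 14.9 kcal/mol, about the same. For the pair that bonds O1 to C2, the endo methyl-bearing carbon at oxygen path is favoured over the exo methyl-bearing carbon at oxygen path, of the paths computed. In figures, the barrier in electronic energy above the separated molecules at ωB97M-V/def2-TZVP//B3LYP-D3(BJ)/def2-SVP in the gas phase of the exo methyl-bearing carbon at oxygen path lies 1.5 kcal/mol above that of the endo methyl-bearing carbon at oxygen path. Between the two endo paths, the barrier in electronic energy above the separated molecules at ωB97M-V/def2-TZVP//B3LYP-D3(BJ)/def2-SVP in the gas phase of the endo methyl-bearing carbon at carbon path lies 5.0 kcal/mol above that of the endo methyl-bearing carbon at oxygen path.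

Now the charges on the two alkene carbons at each transition state. On the exo path that bonds O1 to C2, the calculation has C3 with a charge of -0.29 e at the transition state of the exo methyl-bearing carbon at oxygen path and C2 with a charge of -0.02 e. On the endo path that bonds O1 to C2, the structure has C3 with a charge of -0.30 e at the transition state of the endo methyl-bearing carbon at oxygen path and C2 with a charge of -0.01 e. On the exo path that bonds O1 to C3, the structure has C2 with a charge of -0.17 e at the transition state of the exo methyl-bearing carbon at carbon path and C3 with a charge of -0.14 e. On the endo path that bonds O1 to C3, the structure has C2 with a charge of -0.17 e at the transition state of the endo methyl-bearing carbon at carbon path and C3 with a charge of -0.14 e.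

Each path ends in its own product. The first path named comes with a reaction energy of -30.9 kcal/mol in electronic energy between the separate, relaxed molecules of the two sides at ωB97M-V/def2-TZVP//B3LYP-D3(BJ)/def2-SVP in the gas phase on the exo methyl-bearing carbon at oxygen path. Next comes a reaction energy of -28.1 kcal/mol in electronic energy between the separate, relaxed molecules of the two sides at ωB97M-V/def2-TZVP//B3LYP-D3(BJ)/def2-SVP in the gas phase on the exo methyl-bearing carbon at carbon path. Then comes a reaction energy of -29.1 kcal/mol in electronic energy between the separate, relaxed molecules of the two sides at ωB97M-V/def2-TZVP//B3LYP-D3(BJ)/def2-SVP in the gas phase on the endo methyl-bearing carbon at carbon path. Beside these stands a reaction energy of -31.3 kcal/mol in electronic energy between the separate, relaxed molecules of the two sides at ωB97M-V/def2-TZVP//B3LYP-D3(BJ)/def2-SVP in the gas phase on the endo methyl-bearing carbon at oxygen path. Does the reaction energy go along with the barrier here?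

Among the four paths, in every pair that differs in both, the lower barrier in electronic energy above the separated molecules at ωB97M-V/def2-TZVP//B3LYP-D3(BJ)/def2-SVP in the gas phase goes with the lower reaction energy between the separate, relaxed molecules of the two sides; in one further pair the barrier differs though the reaction energy does not.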